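The methyl member: `CC[N:7]=[N+:3]=[N-:6].C/[CH:8]=[CH:4]/C>>CC[N:7]1[N:3]=[N:6][C@@H:4](C)[C@@H:8]1C`. The nitro member: `CC[N:7]=[N+:3]=[N-:6].C/[CH:4]=[CH:8]/[N+](=O)[O-]>>CC[N:7]1[N:3]=[N:6][C@@H:4](C)[C@@H:8]1[N+](=O)[O-]`.

Taken from left to right as drawn, each of the two reactions is a 1,3-dipolar cycloaddition of an azide to an alkene.

The methyl member and the nitro member share their azide: an ethyl group on N7, and the chain N7, N3, N6. They also share the core of the alkene, a C8-C4 double bond with a methyl group on C4. Each left-hand side is two separate molecules. Each right-hand side is one molecule with a ring of five atoms: N7, N3, N6, C4, C8. For both members, the right-hand side has two bonds that the left-hand side lacks: N7-C8 forms, and N6-C4 forms. No bond between these atoms is lost outright. C8-C4 drops to a single bond, and N7-N3 drops to a single bond. The formal plus charge on N3 and the formal minus charge on N6 are gone on the right. The one group that is changed sits on C8: a methyl group in the methyl member, a nitro group in the nitro member. On the left-hand side it stands on C8, one end of the alkene double bond, directly on an atom whose bonds change. On the right-hand side it stands on that same atom, now a ring carbon bonded to N7 and C4.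

Either member's reaction energy is a difference between the separate, relaxed molecules of the two sides: right-hand side less left-hand side; the four numbers rest on the structures optimised in the gas phase; two reaction energies within 1.0 kcal/mol of each other are too close to call; otherwise the more negative one is named as the lower; the four reaction energies are electronic energies, computed at B3LYP-D3(BJ)/def2-SVP. The methyl member has a reaction energy of -29.0 kcal/mol in the gas phase, the nitro member one of -29.1 kcal/mol; with a difference of 0.1 kcal/mol no lower member is named. The reaction energies in a conductor-like polarizable continuum model of acetonitrile are -31.0 kcal/mol (the methyl member) and -29.0 kcal/mol (the nitro member); the methyl member's reaction energy is the lower of the two, by 2.0 kcal/mol. Subtracting the methyl member's reaction energy from the nitro member's gives the energy of a formal exchange: the nitro member's reaction forwards, the methyl member's backwards. The shifts from the gas phase to the conductor-like model of acetonitrile are -2.0 kcal/mol (the methyl member) and +0.1 kcal/mol (the nitro member): the difference goes from -0.1 kcal/mol to +2.0 kcal/mol, a change of 2.1 kcal/mol. From 758 reactions of this class 837 pairs were formed and counted: a reaction energy shifts by 1.0 kcal/mol in the median, a difference by 0.5 kcal/mol (sizes only); eight in ten differences change by 1.3 kcal/mol at most; a lower member can be named in the gas phase in 574 pairs: in the conductor-like model of acetonitrile the same member is lower in 505, the other in 8, and the call is too close in 61; this pair is one of the pairs counted for the class. In the case of one more pair from this class, the difference in the conductor-like model of acetonitrile can be put equal to the one in the gas phase, a rule that is off by 1.3 kcal/mol or less eight times out of ten; of the 574 ranked pairs the ranking survives in 505; single reaction energies are shifted at least twice as much, 1.0 kcal/mol against 0.5 kcal/mol in the median; what is measured is the change of medium, not the error of the continuum model. Carried over unchanged, this pair's difference would be off by 2.1 kcal/mol, outside the 1.3 kcal/mol allowed; and a ranking is possible in the conductor-like model of acetonitrile (the methyl member lower) but not in the gas phase.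

How often such an estimate holds was counted on some computed cases of the class; for further cases it may hold less often.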